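In `CC[C:7]1=[CH:5][CH:8]=[CH:2]C1.FC(F)[CH:9]=[O:4]>>CC[C@@:7]12C[C@@H:2]([CH:8]=[CH:5]1)[C@H:9](C(F)F)[O:4]2`, an ethyl group sits on C7 of a five-membered ring, and a difluoromethyl group sits on C9, the carbonyl carbon. C2, the other end of the diene, carries one hydrogen and stands next to the ring's methylene carbon. C8 and C5 link the two ends, and O4 is the carbonyl oxygen on C9. The step drawn here, read from left to right, is a hetero-Diels-Alder reaction of a diene with a heterodienophile. C2-C9 forms and C7-O4 forms in the same step. C2-C8 drops to a single bond, C5-C7 drops to a single bond, C9-O4 drops to a single bond and C8-C5 rises to a double bond. At the exo transition state the reacting atoms form a ring of six atoms.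

The forecaster reasoned that a carbonyl group would be a poor partner for an ordinary diene. It reasoned that the two fluorines would make the carbonyl a far better electrophile. It thought the ethyl group would be a mild donor. The forecaster assumed that the cyclic diene would pay no conformational penalty. The forecaster expected a barrier above those of ring dienes with carbon dienophiles. The forecaster argued that two pi bonds would be traded for two sigma bonds. It expected the bicyclic skeleton to cost part of that gain, and it expected a clearly exothermic step.

Numbers now take over. The level is ωB97M-V/def2-TZVP//B3LYP-D3(BJ)/def2-SVP in the gas phase, the energies are given in electronic energy and a barrier is counted from the separated molecules, unless something else is named. The calculation yields a barrier that comes to 11.6 kcal/mol above the separated molecules, in electronic energy at ωB97M-V/def2-TZVP//B3LYP-D3(BJ)/def2-SVP in the gas phase. On the height of this climb, the blind forecast of 18.0 kcal/mol for the barrier in electronic energy above the separated molecules at ωB97M-V/def2-TZVP//B3LYP-D3(BJ)/def2-SVP in the gas phase lies 6.4 kcal/mol over the calculated value.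

Zero-point energy is the energy of vibration that a molecule keeps even in its lowest vibrational state. With that term included, the calculation arrives at a barrier that comes to 13.7 kcal/mol above the separated molecules, in electronic energy with zero-point energy at ωB97M-V/def2-TZVP//B3LYP-D3(BJ)/def2-SVP in the gas phase. The next kind of energy brings a barrier that comes to 12.9 kcal/mol above the separated molecules, in enthalpy at ωB97M-V/def2-TZVP//B3LYP-D3(BJ)/def2-SVP in the gas phase. Then stands a barrier that comes to 26.9 kcal/mol above the separated molecules, in free energy (harmonic, 1 atm) at ωB97M-V/def2-TZVP//B3LYP-D3(BJ)/def2-SVP in the gas phase. The treatment of low modes gives a barrier that comes to 27.5 kcal/mol above the separated molecules, in free energy (low modes after Grimme, 1 atm) at ωB97M-V/def2-TZVP//B3LYP-D3(BJ)/def2-SVP in the gas phase. Changing the standard state as well gives a barrier that comes to 25.6 kcal/mol above the separated molecules, in free energy (low modes after Grimme, 1 M) at ωB97M-V/def2-TZVP//B3LYP-D3(BJ)/def2-SVP in the gas phase.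

Turning to the level of theory, level after level on the same structures (the saddle point and the minima on both sides, from B3LYP-D3(BJ)/def2-SVP), the barrier in electronic energy above the separated molecules in the gas phase reads 7.4 kcal/mol at B3LYP-D3(BJ)/def2-SVP, 4.8 kcal/mol at PBE0-D3(BJ)/def2-SVP, 7.8 kcal/mol at PBE0-D3(BJ)/def2-TZVP, 10.4 kcal/mol at ωB97X-D/def2-SVP and 11.6 kcal/mol at ωB97M-V/def2-TZVP. Taken singly, with B3LYP-D3(BJ)/def2-SVP as the reference, PBE0-D3(BJ)/def2-SVP//B3LYP-D3(BJ)/def2-SVP gives a barrier, counted from the separated molecules, that is 2.6 kcal/mol lower, in electronic energy in the gas phase.

Continuum solvent comes last, and here the barrier, counted from the separated molecules, falls by 1.3 kcal/mol on the way from the gas phase into a conductor-like polarizable continuum model of acetonitrile, at B3LYP-D3(BJ)/def2-SVP, in electronic energy.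

The step has a reaction energy that comes to -15.8 kcal/mol between the minima at the two ends of the path, in electronic energy at ωB97M-V/def2-TZVP//B3LYP-D3(BJ)/def2-SVP in the gas phase. The two sides show a reaction energy that comes to -21.0 kcal/mol between the separate, relaxed molecules of the two sides, in electronic energy at ωB97M-V/def2-TZVP//B3LYP-D3(BJ)/def2-SVP in the gas phase. The blind forecast of -21.0 kcal/mol for the reaction energy in electronic energy between the separate, relaxed molecules of the two sides at ωB97M-V/def2-TZVP//B3LYP-D3(BJ)/def2-SVP in the gas phase is exactly the calculated value and counts as a hit.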